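Look at this reaction with me: `C[C:5]1=[C:2](C(F)(F)F)[CH2:6][C:9](=O)[O:7][CH2:3]1>>C[C:5]([C:2](C(F)(F)F)=[CH2:6])=[CH2:3].O=[C:9]=[O:7]`. What sits on the reacting atoms? C5 carries a methyl group and C2 carries the trifluoromethyl group, and these two carbons share the one carbon-carbon double bond of the ring. C6 is a methylene group between C2 and the carbonyl carbon C9. C3 is a second methylene group, between C5 and the ring oxygen O7. C9 carries its carbonyl oxygen, and with O7 it makes up the ester group of the ring.

How many atoms does that ring hold? Six: going round, C2, C5, C3, O7, C9 and C6.

What leaves? On the right you see carbon dioxide, and its carbon and one of its oxygens are C9 and O7, so the ester group is the part that departs. What stays is an open chain of four carbons, C6, C2, C5 and C3, with methylene ends at C6 and C3, the trifluoromethyl group still on C2 and the methyl group still on C5.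

Which bonds have to change? Two ring bonds break: C6-C9 and C3-O7. No bond forms between atoms that were apart, and every other change is one of order. C6-C2 rises to a double bond. C5-C3 rises to a double bond as well. C2-C5 drops to a single bond. O7-C9 rises to a double bond, which gives the carbon of carbon dioxide its second double bond beside the carbonyl. And the groups on the ring? The trifluoromethyl group, the methyl group and the carbonyl oxygen simply ride along, with none of their own bonds on that list.

How high is the climb to this saddle point?

Energies are electronic, at B3LYP-D3(BJ)/def2-SVP; the barrier is counted from the minimum at the reactant end of the path; each number in a solvent rests on single points at the gas-phase geometries and is set against the gas phase; 0.5 kcal/mol or less counts as about the same. The calculation finds for this step a barrier of 43.9 kcal/mol in the gas phase. Acetonitrile lowers the barrier by 0.9 kcal/mol in the conductor-like model and lowers it by 0.2 kcal/mol in SMD: the second counts as about the same as in the gas phase. Toluene lowers the barrier by 0.4 kcal/mol in the conductor-like model and raises it by 0.3 kcal/mol in SMD: both count as about the same as in the gas phase. Acetonitrile and toluene leave the barrier 0.5 kcal/mol apart, which counts as about the same, both in the conductor-like model. Charges are IAO charges. The labelled atoms are the six ring atoms as drawn, the carbons C2, C3, C5, C6 and C9 and the oxygen O7: at them C6-C9 and C3-O7 break, C6-C2, C5-C3 and O7-C9 rise to double bonds, and C2-C5 drops to a single bond. Signs aside, the labelled atoms bear about as much charge at the transition state as at the reactant end of the path: within 0.10 e. Of every 100 of the 8,461 steps computed alike whose labelled atoms bear about as much charge, signs aside, at the transition state, within 0.10 e, acetonitrile in the conductor-like model lowers the barrier in 54, leaves it about the same in 33 and raises it in 13: this step is one of the 54 with the lower barrier; in SMD acetonitrile leaves this step's barrier about the same.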